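Bonds to make and break, read off `CO[B:7](OC)[CH2:4]/[CH:1]=[CH:8]/c1ccncc1>>CO[B:7](OC)[C@H:8](c1ccncc1)[CH:1]=[CH2:4]`: B7-C8 forms and B7-C4 breaks. The step drawn here, read from left to right, is a 1,3-borotropic shift of an allylboron compound.

Start with the reactant. B7 carries two methoxy groups through their oxygens, and its third neighbour is the methylene carbon C4, so the boron has three substituents and no formal charge. C4 is joined by a single bond to C1, and C1 is joined by a double bond to C8. C8 carries one hydrogen and a pyridine ring: six ring atoms, one of them nitrogen, attached through the ring carbon opposite that nitrogen. The ring and C4 are drawn trans across the C1-C8 double bond. So the three carbons C4, C1 and C8 make an open chain, with boron at the C4 end and the pyridine ring at the C8 end.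

Both sides of the arrow hold the same atoms in one molecule, so the two sides are isomers: no partner comes in and nothing leaves. Besides the two boron bonds, C1-C8 drops to a single bond and C4-C1 rises to a double bond, all in the same step. C4 keeps its two hydrogens, and C1 and C8 keep one each. The two methoxy groups stay on B7 and the pyridine ring stays on C8; neither takes part in any of these four changes.

New in the product are a terminal double bond, with C4 as its methylene end, and a carbon-boron bond at C8. C8 now bears B7, C1, the pyridine ring and one hydrogen, which makes it a stereocentre, drawn as a single configuration.

In this class one molecule passes through the saddle point; level, geometries and harmonic frequencies: B3LYP-D3(BJ)/def2-SVP; an ideal gas, 298.15 K, 1 atm; barriers count from the reactant at its lowest located minimum. The Gibbs free energy of activation is the electronic barrier plus the changes in zero-point energy and thermal enthalpy, plus the entropy term, which is minus the temperature times the change in entropy. The barrier goes from 43.2 kcal/mol in electronic energy to 44.3 kcal/mol in free energy: by +1.1 kcal/mol. By itself the entropy term is +2.8 kcal/mol: on one molecule's way to the saddle point, translation and nearly all rotation stay as they were. Over 131 counted reactions of the class: a median of +2.8 kcal/mol, +1.4 kcal/mol to +4.1 kcal/mol for four in five; here it lies under that range. What to try on a further reaction of the class: add 2.8 kcal/mol, allow a margin of 1.4 kcal/mol; at least four cases in five stayed inside that. For this reaction the sum is 46.0 kcal/mol, the computed barrier 44.3 kcal/mol: a gap of 1.7 kcal/mol, outside the margin.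

How often such an estimate holds was counted on some computed cases of the class; for further cases it may hold less often.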